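The alkene `[CH2:1]=[C:4](C)CO` carries a methyl and a hydroxymethyl group on C4, and the alkene `[CH2:1]=[C:4](C)CC` carries a methyl and an ethyl group on the same atom. In both alkenes C1 is the unsubstituted methylene end of the double bond. The partner in both members is the dipole `[CH2:2]=[N+:6]([CH2-:5])C`, in which N6 links C2 and C5 and bears a methyl group. The hydroxymethyl member is drawn as `C[N+:6](=[CH2:2])[CH2-:5].C[C:4](CO)=[CH2:1]>>C[N:6]1[CH2:2][CH2:1][C@:4](C)(CO)[CH2:5]1`. Two bonds form in each member, C2-C1 and C5-C4, and a five-membered ring closes. The double bond C1-C4 drops to a single bond, and so does C2-N6. The one change replaces the terminal methyl of the ethyl group by a hydroxyl group. The varied group therefore stands on C4, an atom that gains a bond, and its oxygen sits two bonds away from that atom.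

The forecaster assumed that the dipole would be the electron-rich partner and that the barrier would depend on how well the alkene could accept electron density. The forecaster judged the two groups comparable in size at the carbon next to C4. It reasoned that the oxygen should pull electron density out of C4 and C1. That pull should make the alkene a marginally better acceptor. It expected the hydroxyl hydrogen to reach toward the dipole and to stabilise the transition state relative to the separated molecules. The forecaster concluded that the hydroxymethyl member would have the lower barrier by a clear margin.

Unless the sentence names something else, read every energy as electronic energy at ωB97M-V/def2-TZVP on geometries from B3LYP-D3(BJ)/def2-SVP in the gas phase and every barrier as measured from the separated molecules. The blind forecast that the hydroxymethyl member would have the lower barrier holds: the barrier in electronic energy above the separated molecules at ωB97M-V/def2-TZVP//B3LYP-D3(BJ)/def2-SVP in the gas phase for the ethyl member, 2.6 kcal/mol, is higher than that for the hydroxymethyl member, 0.2 kcal/mol. Concerning the size of the gap, the blind forecast of 2.5 kcal/mol for the gap by which the hydroxymethyl member would lie below the other, both barriers taken in electronic energy above the separated molecules at ωB97M-V/def2-TZVP//B3LYP-D3(BJ)/def2-SVP in the gas phase, came out 0.1 kcal/mol too large, which counts as a hit. In the calculation, the barrier in electronic energy above the separated molecules at ωB97M-V/def2-TZVP//B3LYP-D3(BJ)/def2-SVP in the gas phase of the hydroxymethyl member lies 2.4 kcal/mol below that of the ethyl member.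

The two transition states come next, bond by bond. The bond orders are of Wiberg's kind, in the IAO basis and the charges are IAO charges, at B3LYP-D3(BJ)/def2-SVP. The varied group stands on C4, and the bonds to ask about are C5-C4, then C2-C1 at the methylene end. C2-C1 at the transition state of the hydroxymethyl member, 2.52 Å, and C5-C4, 2.49 Å, are about the same, and C2-C1 and C5-C4 are about equally far along at the transition state of the hydroxymethyl member. Turning to the other alkene, C2-C1 at the transition state of the ethyl member, 2.49 Å, and C5-C4, 2.49 Å, are about the same, and C2-C1 and C5-C4 are about equally far along at the transition state of the ethyl member. Side by side, the two members are about the same in the C2-C1 distance, the C5-C4 distance, the charge on C2, the charge on C5 and the charge on C1, all at the transition state. The atom that bears the varied group appears in the calculation as C4 with a charge of -0.02 e at the transition state of the hydroxymethyl member, beside C4 with a charge of 0.00 e at the transition state of the ethyl member. As for the position on the path, the transition state is early in both members.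

At the end of the step, with the five-membered ring closed, the reaction energy in electronic energy between the separate, relaxed molecules of the two sides at ωB97M-V/def2-TZVP//B3LYP-D3(BJ)/def2-SVP in the gas phase for the ethyl member, -71.9 kcal/mol, is higher than that for the hydroxymethyl member, -76.6 kcal/mol. The calculation also supplies a second pair of barriers: the barrier in electronic energy above the separated molecules at B3LYP-D3(BJ)/def2-SVP in the gas phase for the hydroxymethyl member, -2.7 kcal/mol, is lower than that for the ethyl member, -0.8 kcal/mol.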